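Which way round does this azide add to this alkene, and how high is each barrier?

Let us start with what the drawings show. The azide `COC(=O)[N:3]=[N+:4]=[N-:7]` is a chain of three nitrogens, N3, N4 and N7. The ester group sits on N3, and N7 at the far end carries no group at all. The alkene `O=C(C(F)(F)F)[CH:9]=[CH2:5]` has two carbons to offer. The trifluoroacetyl group sits on C9, while C5 is a bare methylene end. Each end of the azide has to bond to one alkene carbon, and a ring of five atoms closes in the product.

That leaves two ways to pair the ends. One path, the substituted carbon at substituted nitrogen path, forms N3-C9 and N7-C5: `COC(=O)[N:3]=[N+:4]=[N-:7].O=C(C(F)(F)F)[CH:9]=[CH2:5]>>COC(=O)[N:3]1[N:4]=[N:7][CH2:5][C@H:9]1C(=O)C(F)(F)F`. The other, the substituted carbon at terminal nitrogen path, forms N3-C5 and N7-C9: `COC(=O)[N:3]=[N+:4]=[N-:7].O=C(C(F)(F)F)[CH:9]=[CH2:5]>>COC(=O)[N:3]1[N:4]=[N:7][C@H:9](C(=O)C(F)(F)F)[CH2:5]1`. On either path N3-N4 drops to a single bond, and the alkene bond C9-C5 drops to a single bond as well. The two routes differ only in which azide end meets which carbon.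

What might one guess from these structures alone? The forecaster mistakenly reasoned that N7 would be the nucleophilic end of the azide and that the ester group would make N3 the electrophilic end; in an azide the substituted nitrogen, here N3, is the nucleophilic end and the terminal nitrogen is the electrophilic one. The forecaster thought that C5 would be the electrophilic alkene carbon, and it thought that negative charge would sit best on C9 next to the trifluoroacetyl carbonyl. From its premises, the forecaster argued that N7 should meet C5 and that N3 should then close onto C9. It judged that the opposite pairing would leave charge on the wrong carbon. The forecaster expected that the substituted carbon at substituted nitrogen path would have the lower barrier, and it also guessed a value for the gap.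

For the energies, the level is ωB97M-V/def2-TZVP//B3LYP-D3(BJ)/def2-SVP in the gas phase, the energies are given in electronic energy and a barrier is counted from the separated molecules, unless something else is named. The blind forecast that the substituted carbon at substituted nitrogen path would have the lower barrier does not hold: the barrier in electronic energy above the separated molecules at ωB97M-V/def2-TZVP//B3LYP-D3(BJ)/def2-SVP in the gas phase on the substituted carbon at terminal nitrogen path, 16.3 kcal/mol, is lower than that on the substituted carbon at substituted nitrogen path, 19.4 kcal/mol. On the size of the gap, the blind forecast of 2.5 kcal/mol for the gap by which the substituted carbon at substituted nitrogen path would lie below the other, both barriers taken in electronic energy above the separated molecules at ωB97M-V/def2-TZVP//B3LYP-D3(BJ)/def2-SVP in the gas phase, came out 5.6 kcal/mol too large. Side by side, the substituted carbon at terminal nitrogen path is favoured over the substituted carbon at substituted nitrogen path, of the paths computed, and the barrier in electronic energy above the separated molecules at ωB97M-V/def2-TZVP//B3LYP-D3(BJ)/def2-SVP in the gas phase of the substituted carbon at substituted nitrogen path lies 3.1 kcal/mol above that of the substituted carbon at terminal nitrogen path.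

Now to the transition states behind those barriers. Each has its reacting atoms in a ring of five atoms, and each is s-cis at the carbonyl group on C9. For what follows, bond orders are Wiberg bond orders in the IAO basis and charges are IAO charges, at B3LYP-D3(BJ)/def2-SVP. The transition state is early in both paths.

How far has each new bond come? N3-C9 has made 32% of its change in bond order at the transition state of the substituted carbon at substituted nitrogen path, and N7-C5 has made 44% of its change in bond order. Turning to the other pairing, N3-C5 has made 42% of its change in bond order at the transition state of the substituted carbon at terminal nitrogen path, and N7-C9 has made 28% of its change in bond order.

Next, the charges, atom by atom, beginning with the azide ends. The charge on N3 at the transition state of the substituted carbon at terminal nitrogen path, -0.18 e, is more positive than that at the transition state of the substituted carbon at substituted nitrogen path, -0.21 e. At the far end of the chain, the charge on N7 at the transition state of the substituted carbon at terminal nitrogen path, -0.08 e, and that at the transition state of the substituted carbon at substituted nitrogen path, -0.10 e, are about the same. The alkene carbons hold -0.15 e on C9 at the transition state of the substituted carbon at substituted nitrogen path and -0.24 e on C5. In the rival transition state there is -0.24 e on C9 at the transition state of the substituted carbon at terminal nitrogen path and -0.17 e on C5. The forecaster's guess that this pairing would leave charge on the wrong carbon does not hold, as C9 is more negative than C5 here.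

As for the two products, the reaction energy in electronic energy between the separate, relaxed molecules of the two sides at ωB97M-V/def2-TZVP//B3LYP-D3(BJ)/def2-SVP in the gas phase on the substituted carbon at terminal nitrogen path, -26.4 kcal/mol, is higher than that on the substituted carbon at substituted nitrogen path, -27.9 kcal/mol. For the level used for the geometries, the barrier in electronic energy above the separated molecules at B3LYP-D3(BJ)/def2-SVP in the gas phase on the substituted carbon at terminal nitrogen path, 9.3 kcal/mol, is lower than that on the substituted carbon at substituted nitrogen path, 11.1 kcal/mol.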